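Bonds to break in `COC[C@@:6]1(C)[O:9][O:7][O:4][CH2:1]1>>[O:4]=[CH2:1].COC/[C:6](C)=[O+:9]\[O-:7]`: C6-C1 and O7-O4. As drawn, from left to right, this step is a cycloreversion of a primary ozonide to a carbonyl oxide and a carbonyl compound. The reactant `COC[C@:6]1(C)[CH2:1][O:4][O:7][O:9]1` is a five-membered ring, running C6, O9, O7, O4, C1 and back to C6, with three oxygens in a row. C1 is a methylene carbon with two hydrogens. C6 is a stereocentre and carries a methyl group and a methoxymethyl group besides its two ring bonds. Cutting C6-C1 and O7-O4 opens the ring into two molecules. One is formaldehyde, `[CH2:1]=[O:4]`, holding C1 and O4, and O4-C1 rises to a double bond. The other is the carbonyl oxide `COC/[C:6](C)=[O+:9]\[O-:7]`, holding C6, O9 and O7: C6-O9 rises to a double bond, O9 carries a formal positive charge and O7 a formal negative charge. C6 has three neighbours in the carbonyl oxide and is no stereocentre there. Barriers are heights above the reactant at its lowest located minimum; no structure was relaxed in a solvent model: each such model acts on the gas-phase geometries as they are; the level is B3LYP-D3(BJ)/def2-SVP throughout, and the kind of energy is electronic. The barrier of this step is 15.5 kcal/mol in the gas phase, 12.6 kcal/mol in a conductor-like polarizable continuum model of acetonitrile, and the shift is -2.9 kcal/mol. With 32 steps of this class counted, the barrier shifts by a median of -3.1 kcal/mol, in eight of ten steps by -3.6 kcal/mol to -2.4 kcal/mol; this step is one of the counted; it lies within that span. If a further step of this class is in question, the estimate of the barrier in the conductor-like model of acetonitrile is the value in the gas phase less 3.1 kcal/mol, plus or minus 0.7 kcal/mol, the farthest that the span runs from its median; that margin is on the change of medium alone. Carried out on this step, the rule gives 15.5 kcal/mol less 3.1 kcal/mol, that is 12.4 kcal/mol; the calculation in the conductor-like model of acetonitrile gives 12.6 kcal/mol, a distance of 0.2 kcal/mol, inside the margin; had nothing been taken off, 2.9 kcal/mol would lie between the two.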